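On seeing `CC(C)[C:9](/[CH:7]=[CH:4]/COC[CH:3]=[CH2:1])=[CH2:5]>>CC(C)[C:9]1=[CH:7][C@@H:4]2COC[C@H:3]2[CH2:1][CH2:5]1`, the forecaster thought of two reacting units held in one molecule by a short tether. As drawn, from left to right, this step is an intramolecular Diels-Alder reaction.

Read along the chain, C5 is doubly bonded to C9, C9 carries the isopropyl group, and C7 is doubly bonded to C4. A methylene, the ether oxygen and a second methylene lead from C4 to C3, and C3 is doubly bonded to the end carbon C1. C4-C3 and C5-C1 form. C7-C9 rises to a double bond. C4-C7, C9-C5 and C3-C1 each drop to a single bond. The drawn product has a six-membered carbon ring fused to a five-membered ring that holds the oxygen. The two rings meet at C4-C3, and at the saddle point the ring fusion is trans.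

The forecaster reasoned that neither partner was activated, so it expected a thermal, essentially neutral step. Having both partners in one molecule should lower the barrier somewhat, and the tether should help by holding the reacting carbons near each other. The forecaster argued that the short tether would also make the trans geometry costly, and it thought that the ether oxygen would give little electronic help. The forecaster judged these effects against one another to fix a figure for the barrier.

The forecaster pictured the tether pulling C4 and C3 together before the far termini met. C4-C3 would therefore be the shorter of the forming bonds, and C5-C1 would stay slightly longer. The forecaster assumed no strong polarization, so it expected the two distances to stay close to each other. A concerted step of this kind should have a central transition state, neither early nor late.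

Now to the calculation, and to the height of the climb. Unless something else is named, an energy here is a free energy (low modes after Grimme, 1 atm) at PBE0-D3(BJ)/def2-TZVP on geometries from B3LYP-D3(BJ)/def2-SVP in the gas phase and a barrier is counted from the minimum at the reactant end of the path. On the geometries optimised at B3LYP-D3(BJ)/def2-SVP, the saddle point's and those of the minima on both sides, the barrier in free energy (low modes after Grimme, 1 atm) above the minimum at the reactant end of the path in the gas phase comes to 20.9 kcal/mol at B3LYP-D3(BJ)/def2-SVP, 20.7 kcal/mol at B3LYP-D3(BJ)/6-31G(d), 18.5 kcal/mol at PBE0-D3(BJ)/def2-SVP, 24.8 kcal/mol at ωB97X-D/def2-SVP and 20.1 kcal/mol at PBE0-D3(BJ)/def2-TZVP. The blind forecast of 27.5 kcal/mol for the barrier in free energy (low modes after Grimme, 1 atm) above the minimum at the reactant end of the path at PBE0-D3(BJ)/def2-TZVP//B3LYP-D3(BJ)/def2-SVP in the gas phase came out 7.4 kcal/mol too high. For the whole step the calculation reports a -37.9 kcal/mol reaction energy at PBE0-D3(BJ)/def2-TZVP//B3LYP-D3(BJ)/def2-SVP in the gas phase, in free energy (low modes after Grimme, 1 atm), between the minima at the two ends of the path.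

What does the saddle point look like? The optimised structure has a single imaginary frequency of 460i cm-1. Of the stretching of the two forming bonds in the imaginary mode, C4-C3 makes up 43%, and of the stretching of the two forming bonds in the imaginary mode, C5-C1 makes up 57%.

Take the tethered end of the new ring, where the structure has C4-C3 measuring 2.19 Å at the transition state. The forecast of 2.20 Å for C4-C3 came out 0.01 Å too long, which counts as a hit. At the far termini the structure has C5-C1 measuring 2.32 Å. The forecast of 2.32 Å for C5-C1 came out exactly right, which counts as a hit. For scale, the finished ring has C4-C3 measuring 1.53 Å at the product end of the path and C5-C1 measuring 1.54 Å.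

Distances are one measure, and bond orders are another. The bond orders are of Wiberg's kind, in the IAO basis and the charges are IAO charges, at B3LYP-D3(BJ)/def2-SVP. In these terms the saddle point carries a bond order of 0.33 for C4-C3 at the transition state and a bond order of 0.35 for C5-C1. The three bonds drawn double in the reactant carry a bond order of 1.49 for C4-C7, a bond order of 1.51 for C9-C5 and a bond order of 1.54 for C3-C1. The middle of the chain carries a bond order of 1.34 for C7-C9.

How far have the new bonds come at that point? C4-C3 has covered 34% of the way to its product bond order, and C5-C1 has covered 35% of the way to its product bond order. C5-C1 and C4-C3 are about equally far along at the transition state, with a synchronicity of 0.99 at the transition state. The path has a single stage, and along the path C5-C1 and C4-C3 change together. The two forming bonds have made 34% of their change in bond order on average at the transition state. As for the place of the saddle point on the path, the blind forecast that the transition state would be central does not hold: the saddle point is early.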